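What happens to the five-membered ring on this pyridine, and how high is the barrier?

Let us begin with the drawing, because a good deal can be read from it: `N#Cc1cccc(-c2cc[c:7](-[c:5]3[n:4][o:8][c:1](=O)[o:9]3)cn2)c1>>N#Cc1cccc(-c2cc[c:7]([N:4]=[C:5]=[O:9])cn2)c1.O=[C:1]=[O:8]`. C7 is a carbon of the pyridine ring, and it carries the five-membered ring through C5. Going round that ring we meet C5, N4, O8, C1 and O9, and then come back to C5. So C5 sits between N4 and O9, O8 is bonded to N4, and C1 sits between the two ring oxygens O8 and O9. C1 also bears a carbonyl oxygen outside the ring. Further off, the pyridine carries a phenyl ring with a cyano group, at the carbon next to the pyridine nitrogen.

Now compare the two sides. C7-N4 forms, while C7-C5, N4-O8 and C1-O9 break. C1 leaves with O8, and N4, C5 and O9 stay on the pyridine.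

The step drawn here, read from left to right, is a loss of carbon dioxide from a dioxazolone to an isocyanate (the Lossen type).

What might one foresee from the structures alone? The forecaster reasoned that N4-O8 was the weakest link in the ring. It reasoned that this bond would stretch while the ring stayed otherwise intact, and that C1-O9 and the shift of C7 from C5 to N4 would begin only then. The forecaster expected a path in two discernible stages through one saddle point. It thought the cost of the nitrogen-oxygen cleavage would dominate the barrier, and it judged that the pyridyl group should add somewhat to that cost as a poor migrating group. The forecaster concluded that the transition state would be central.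

Now for the path itself. What follows is electronic energy at B3LYP-D3(BJ)/def2-SVP in the gas phase wherever nothing else is named, with each barrier counted from the minimum at the reactant end of the path. By bond order is meant the Wiberg bond order in the IAO basis, by charge the IAO charge.

Take N4-O8 and C1-O9, the two bonds of the ring that break. At 3% of the stretch of the path in which the bonds change the electronic energy at B3LYP-D3(BJ)/def2-SVP in the gas phase is 12.0 kcal/mol above the minimum at the reactant end of the path, with C7-N4 at 2.39 Å (bond order 0.01), C7-C5 at 1.50 Å (1.00), N4-O8 at 1.46 Å (0.95), C1-O9 at 1.54 Å (0.81).

Where does the transition state lie? The transition state comes at 37% of the stretch of the path in which the bonds change. Its position: the blind forecast that the transition state would be central holds: judged by how far the bond changes have come at the transition state, 45% on average (under 40% early, over 60% late), the transition state is central; the per cent of the stretch says where it lies on the way, which is another measure.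

How high is the saddle point? The climb comes out as a barrier of 44.4 kcal/mol in electronic energy above the minimum at the reactant end of the path at ωB97M-V/def2-TZVP//B3LYP-D3(BJ)/def2-SVP in the gas phase. Next to it comes a barrier of 41.8 kcal/mol in electronic energy above the minimum at the reactant end of the path at B3LYP-D3(BJ)/def2-SVP in the gas phase. The blind forecast of 32.0 kcal/mol for the barrier in electronic energy above the minimum at the reactant end of the path at B3LYP-D3(BJ)/def2-SVP in the gas phase was 9.8 kcal/mol too low.

Do the bonds change together or one after the other? Along the path N4-O8 changes before C7-N4, and along the path C1-O9 changes before C7-C5. As for the two ring bonds, the blind forecast that N4-O8 would change before C1-O9 along the path has the numbers leaning against it: early in the stretch they put C1-O9 ahead, though not by enough on every measure for a firm call. The forecast that the path would run in two stages does not hold: the path runs in one stage.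

Now look at C7 and its two neighbours, N4 and C5. At 100% of the stretch of the path in which the bonds change the electronic energy at B3LYP-D3(BJ)/def2-SVP in the gas phase is 16.3 kcal/mol below the minimum at the reactant end of the path, with C7-N4 at 1.44 Å (bond order 0.94), C7-C5 at 2.04 Å (0.08), N4-O8 at 2.72 Å (0.00), C1-O9 at 2.59 Å (0.01).

At 100% of that stretch the path is not yet at its end: the energy there lies 30.7 kcal/mol above the minimum at the product end of the path. The calculation gives a reaction energy of -47.0 kcal/mol in electronic energy between the minima at the two ends of the path at B3LYP-D3(BJ)/def2-SVP in the gas phase.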